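Start with the drawing, and with what sits on the ring: `COC(=O)[C:4]1=[C:5](c2ccc(C#N)cc2)[N:6](C)[C:7](=[O:1])[C:9]1=[O:8]>>COC(=O)[C:4](/[C:5](c1ccc(C#N)cc1)=[N:6]/C)=[C:9]=[O:8].[C-:7]#[O+:1]`. The ring has five atoms: C4, C5, N6, C7 and C9. C4 carries the ester group, C5 carries an aryl ring with a cyano group on it, and N6 carries a methyl group. C7 bears O1 and C9 bears O8, so you are looking at two carbonyl groups side by side, with C7 bonded to N6 as well. What must change? On the right of the arrow C7 has left with O1, so N6-C7 and C7-C9 both break. N6-C5 rises to a double bond, C9-C4 rises to a double bond, and C4-C5 drops to a single bond.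

As drawn, from left to right, this step is a loss of carbon monoxide from a pyrrole-2,3-dione to an imidoylketene.

What height would you expect from the structures alone? The forecaster reasoned that both ring bonds would be largely broken at the saddle point. It reasoned that the triple bond of carbon monoxide would be only partly formed there. It judged that this would make the saddle point fairly late. And the end of the path? The forecaster argued that the strong bonds of carbon monoxide and the ketene would only partly repay the two lost ring bonds and the lost amide stabilization. It concluded that the products would lie above the reactant in electronic energy.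

So how high is the saddle point? Keep one convention in mind: barriers are counted from the reactant at its lowest located minimum; unless something else is named they are given in electronic energy, in the gas phase, at ωB97M-V/def2-TZVP//B3LYP-D3(BJ)/def2-SVP. The climb comes out as a barrier of 41.8 kcal/mol in electronic energy above the reactant at its lowest located minimum at ωB97M-V/def2-TZVP//B3LYP-D3(BJ)/def2-SVP in the gas phase. The blind forecast of 38.0 kcal/mol for the barrier in electronic energy above the reactant at its lowest located minimum at ωB97M-V/def2-TZVP//B3LYP-D3(BJ)/def2-SVP in the gas phase lies 3.8 kcal/mol under the calculated value.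

Now walk through the kinds of energy. Zero-point energy is the vibrational energy that a molecule keeps even at absolute zero. Bring it in and you reach a barrier of 38.5 kcal/mol in electronic energy with zero-point energy above the reactant at its lowest located minimum at ωB97M-V/def2-TZVP//B3LYP-D3(BJ)/def2-SVP in the gas phase. The next rung is a barrier of 39.2 kcal/mol in enthalpy above the reactant at its lowest located minimum at ωB97M-V/def2-TZVP//B3LYP-D3(BJ)/def2-SVP in the gas phase. What about free energy? The calculation gives a barrier of 37.7 kcal/mol in free energy (harmonic, 1 atm) above the reactant at its lowest located minimum at ωB97M-V/def2-TZVP//B3LYP-D3(BJ)/def2-SVP in the gas phase. Change the standard state and you read a barrier of 37.7 kcal/mol in free energy (harmonic, 1 M) above the reactant at its lowest located minimum at ωB97M-V/def2-TZVP//B3LYP-D3(BJ)/def2-SVP in the gas phase. Treat the low modes differently and you find a barrier of 37.9 kcal/mol in free energy (low modes after Grimme, 1 atm) above the reactant at its lowest located minimum at ωB97M-V/def2-TZVP//B3LYP-D3(BJ)/def2-SVP in the gas phase. The last entry on this ladder is a barrier of 37.9 kcal/mol in free energy (low modes after Grimme, 1 M) above the reactant at its lowest located minimum at ωB97M-V/def2-TZVP//B3LYP-D3(BJ)/def2-SVP in the gas phase.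

Now keep the geometries and change the method. With the saddle point and the minima on both sides kept as optimised at B3LYP-D3(BJ)/def2-SVP, the barrier in electronic energy above the reactant at its lowest located minimum in the gas phase comes to 44.8 kcal/mol at B3LYP-D3(BJ)/def2-SVP, 41.4 kcal/mol at M06-2X/6-311+G(d,p), 52.3 kcal/mol at PBE0-D3(BJ)/def2-SVP, 51.0 kcal/mol at ωB97X-D/def2-SVP and 41.8 kcal/mol at ωB97M-V/def2-TZVP. How do those look as shifts? Set against B3LYP-D3(BJ)/def2-SVP, M06-2X/6-311+G(d,p)//B3LYP-D3(BJ)/def2-SVP lowers the barrier, counted from the reactant at its lowest located minimum, by 3.3 kcal/mol, both in electronic energy in the gas phase. Next, set against B3LYP-D3(BJ)/def2-SVP, PBE0-D3(BJ)/def2-SVP//B3LYP-D3(BJ)/def2-SVP raises the barrier, counted from the reactant at its lowest located minimum, by 7.6 kcal/mol, both in electronic energy in the gas phase. Finally, set against B3LYP-D3(BJ)/def2-SVP, ωB97X-D/def2-SVP//B3LYP-D3(BJ)/def2-SVP raises the barrier, counted from the reactant at its lowest located minimum, by 6.2 kcal/mol, both in electronic energy in the gas phase.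

Where does the step lead? The path closes with a 25.3 kcal/mol reaction energy in electronic energy between the minima at the two ends of the path at ωB97M-V/def2-TZVP//B3LYP-D3(BJ)/def2-SVP in the gas phase. You also find a 35.0 kcal/mol reaction energy in electronic energy between the minima at the two ends of the path at B3LYP-D3(BJ)/def2-SVP in the gas phase. The calculation reports a 27.8 kcal/mol reaction energy in electronic energy between the separate, relaxed molecules of the two sides at ωB97M-V/def2-TZVP//B3LYP-D3(BJ)/def2-SVP in the gas phase. The blind forecast of 7.0 kcal/mol for the reaction energy in electronic energy between the separate, relaxed molecules of the two sides at ωB97M-V/def2-TZVP//B3LYP-D3(BJ)/def2-SVP in the gas phase lies 20.8 kcal/mol under the calculated value.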